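Which groups sit on the reacting atoms? You can read them straight off the drawing: `Clc1cccc([CH2:4][C:3][Cl:1])c1>>Clc1cccc(/[CH:4]=[CH:3]\[Cl:1])c1`. The step drawn here, read from left to right, is a 1,2-shift of hydrogen in a singlet carbene.

Start on the left, with the carbene. What does C3 carry? It has two bonds, one to Cl1 and one to C4. C4 is a methylene carbon, and it has four neighbours: C3, H4, a second hydrogen and a benzene ring. That ring bears a further chlorine, meta to the ring carbon attached to C4.

What stands on the right? The product is an alkene. C3 now has three neighbours: Cl1, the former H4 and C4. C4 also has three: the ring, one hydrogen and C3. The drawing places the ring and Cl1 on the same side of the double bond, cis to each other.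

Now, which bond is new on the product side? The H4-C3 bond forms. And which one is gone? The H4-C4 bond breaks, as H4 passes from C4 to C3. Between the two carbons, C4-C3 is drawn single on the left and rises to a double bond on the right.

One set of geometries, optimised at B3LYP-D3(BJ)/def2-SVP, serves both levels; all energies are electronic energies in the gas phase; reaction energies are differences between the reactant and the product, each at its lowest located minimum. At M06-2X/def2-TZVP this step's reaction energy is -62.0 kcal/mol; at ωB97M-V/def2-TZVP it is -59.0 kcal/mol; the shift is +3.0 kcal/mol. For this class (117 counted steps), the shift has a median of +2.5 kcal/mol, eight of ten from +1.8 kcal/mol to +3.1 kcal/mol; this step is among those counted and lies inside that span. As to a further step of the class, add 2.5 kcal/mol to its reaction energy at M06-2X/def2-TZVP to estimate the one at ωB97M-V/def2-TZVP, with a margin of 0.7 kcal/mol (how far the span above reaches from its median); the margin is on the shift between the two levels alone, not on how accurate either level is. Applied to this step, the rule turns -62.0 kcal/mol into -59.5 kcal/mol (plus 2.5 kcal/mol); the calculation at ωB97M-V/def2-TZVP has -59.0 kcal/mol, a gap of 0.5 kcal/mol, inside the margin.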